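Start with the groups on the drawn starting material, `CC(C)[C:6]1=[CH:3][C:2](=O)[C@H:5]1F`. It is a cyclobutenone: a four-membered ring of the carbons C2, C3, C6 and C5. C2 is the ketone carbon and carries the oxygen. C5 is joined to C2 on one side and carries a fluorine and a hydrogen, and it is the stereocentre of the molecule. C3 is joined to C2 on the other side and carries one hydrogen. C6 stands between C3 and C5 and carries the isopropyl group, and the double bond of the ring runs from C6 to C3.

The step as drawn is `CC(C)[C:6]1=[CH:3][C:2](=O)[C@H:5]1F>>CC(C)/[C:6]([CH:3]=[C:2]=O)=[CH:5]\F`. Read the two sides atom by atom. On the right, C2 and C5 are no longer joined, so the ring is gone and an open chain runs from the oxygen through C2, C3 and C6 to C5. C2-C5 breaks. C2-C3 rises to a double bond, which leaves C2 with two double bonds, one to oxygen and one to C3, and that end of the product is a ketene. C6-C5 rises to a double bond, and C3-C6 drops to a single bond. The fluorine stays on C5, the isopropyl group stays on C6, no hydrogen moves, and no new bond forms between atoms that were apart. C5 is a stereocentre no more: it is now a carbon of a double bond. For anyone making or storing this ring, the practical question is how high this one step stands.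

No structure was relaxed in a solvent: each number there rests on single points at the gas-phase geometries and is set against the gas phase; energies are electronic, at B3LYP-D3(BJ)/def2-SVP, the barrier counted from the minimum at the reactant end of the path; 0.5 kcal/mol or less counts as about the same. For this ring opening the calculation finds a barrier of 22.2 kcal/mol in the gas phase. Acetonitrile raises the barrier by 1.9 kcal/mol in the conductor-like model and raises it by 2.6 kcal/mol in SMD. Toluene raises the barrier by 1.0 kcal/mol in the conductor-like model and raises it by 1.7 kcal/mol in SMD. In the conductor-like model the barrier comes out 0.9 kcal/mol higher in acetonitrile than in toluene. Charges are IAO charges. The labelled atoms are C2, the ketone carbon; C3, which carries a hydrogen; C6, which carries the isopropyl group; and C5, which carries the fluorine; at them C2-C5 breaks, C2-C3 rises to a double bond, C6-C5 rises to a double bond and C3-C6 drops to a single bond. The labelled atoms bear about as much charge, whatever its sign, at the transition state as at the reactant end of the path. Take 100 steps computed alike whose labelled atoms bear about as much charge, signs aside, at the transition state: acetonitrile in the conductor-like model lowers the barrier in 51 of them, leaves it about the same in 33 and raises it in 16; this step is among the 16 with the higher barrier; in SMD acetonitrile raises this step's barrier.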